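Note to self, this step: `c12oc(=O)[c:2]([CH2:9]O)[c:7](c2cccc1)N1CCN(CC)CC1.c1cc2c(cc1)C(=O)[N:1](C2=O)[O:6]>>C1N(CCN(C1)[c:7]1c2c(oc([c:2]1[CH:9]O)=O)cccc2)CC.C1(c2ccccc2C(=O)[N:1]1[OH:6])=O`

On seeing the structures, the forecaster thought that the oxygen-centred phthalimide oxyl should pull a hydrogen off C9 and leave a carbon radical. The forecaster reasoned that the C9-H9 bond should be activated in several ways. The lone pair on the hydroxyl oxygen should stabilise the developing radical at C9. The forecaster argued that this radical should also spread through C2 into the ring double bond and, mistakenly, into the carbonyl, which sits on the middle carbon of the allyl unit and so is only cross-conjugated. It reasoned that the amino nitrogen on C7 should push electron density through that same double bond. The forecaster judged the oxyl to be electrophilic, with its two imide carbonyl groups withdrawing electron density. It expected a polar transition state with charge flowing toward the oxyl.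

For the barrier, the forecaster reasoned that the weak bond and this polar help should bring it down. It expected the neighbouring piperazine to push it up slightly. The forecaster expected the loss of stretching zero-point energy at the transition state to lower the free energy barrier somewhat; it thought the entropy change would add a little. The forecaster concluded with one figure for the barrier. For the geometry, the forecaster pictured a slightly early transition state, close to symmetric. It expected the forming H9-O6 bond to be slightly longer than the breaking C9-H9 bond.

The reaction is a hydrogen atom transfer to the phthalimide N-oxyl radical.

A neural network potential named OrbMol v2 produced energies and structures. The potential approximates ωB97M-V/def2-TZVPD. Electronic energies were corrected by a small network taught on related steps at the potential's target DFT level.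

On to the energies: counting starts at the partners' complex, in gas-phase free energy (298 K and 1 atm, low modes after Grimme).

The calculation finds a 15.1 kcal/mol barrier. The barrier is counted from one conformer and arrangement of the partners, and a lower one is not ruled out.

The blind forecast of 10.0 kcal/mol for the barrier ended up 5.1 kcal/mol too low.

The step as a whole comes with a -9.0 kcal/mol reaction energy from the first minimum to the last, with the products still together as one complex.

Now the geometry, carbon side of the transfer. The reactant has a C9-H9 distance of 1.10 Å at the reactant end, and the saddle point shows a C9-H9 separation of 1.27 Å at the saddle point.

The forecast of 1.25 Å for C9-H9 proved 0.02 Å too short.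

Three further bonds sit around the reacting atoms. C2 joins C9 to the ring, C7 is its ring neighbour and carries a piperazine nitrogen, and N1 holds O6 in the oxyl.

Next to the carbon radical centre, the computed structures have C2-C9 measuring 1.52 Å in the path's first minimum, a C2-C9 distance of 1.48 Å at the saddle point and a C2-C9 distance of 1.38 Å in the path's last minimum.

One bond further into the ring, the same three structures have C7-C2 at 1.36 Å at the start of the path, a C7-C2 distance of 1.38 Å in the transition state and a C7-C2 distance of 1.43 Å at the path's product end.

In the oxyl, the computation returns N1-O6 at 1.25 Å at the start of the path, an N1-O6 distance of 1.32 Å at the saddle and an N1-O6 distance of 1.36 Å at the product end.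

Last, the oxygen side of the transfer. The product has H9-O6 of length 0.97 Å at the product end, and the saddle point shows H9-O6 at 1.33 Å in the transition state.

The forecast of 1.29 Å for H9-O6 ended up 0.04 Å too short. A hydrogen bond that is not drawn joins the former H9 to a hydroxyl oxygen at the end. Thermal terms stem from the uncorrected potential.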